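Student: My aryl radical carries an allyloxy group on the ring carbon beside the radical carbon; what happens to it in this one step?

Tutor: How high is the barrier to the one new bond that this step makes? Let us begin with the structures: `C1C(C)([C@H]2[C@@](C)(C(=C(CC2)C)Cc2c(O)c(O)c([c:7]c2)OC[CH:9]=[CH2:2])CC1)C>>CC1([C@H]2[C@](C)(CCC1)C(Cc1c[c:7]3c(c(c1O)O)OC[CH:9][CH2:2]3)=C(C)CC2)C`

In the reactant, C7 is a ring carbon with no hydrogen, and it bears the unpaired electron. The ring carbon beside it carries the ether oxygen, and from that oxygen a methylene leads to C9, which is double-bonded to the terminal carbon C2. Which other groups sit nearby? Beyond the ether carbon stand two hydroxyl groups on adjacent ring carbons, and a methylene further round links the ring to the bicyclic unit. C7 itself has a ring hydrogen-bearing carbon as its other neighbour.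

Now compare the product. The new bond C2-C7 forms, C2-C9 turns into a single bond, and the unpaired electron sits on C9. The change drawn is an attack of an aryl radical on an allyl group that closes a six-membered ring.

What do these two bonds look like in the three structures? The reactant has C2-C9 of length 1.32 Å in the path's first minimum. How far apart are the two carbons of the new bond at the transition state, and how much has the double bond stretched there? That structure shows C2-C7 at 2.33 Å at the saddle, alongside a C2-C9 distance of 1.34 Å in the transition state. The product has C2-C7 measuring 1.51 Å at the end of the path, together with a C2-C9 length of 1.48 Å in the path's last minimum.

That leaves the energies. For these, the measure is gas-phase free energy (298 K, 1 atm, low modes treated after Grimme), from the minimum at the start of the path. Energies and structures were produced by OrbMol v2 (a neural network potential). So what does the closure ask for? The computation yields a barrier of 8.0 kcal/mol. And where does the step come out? It has a reaction energy that comes to -37.0 kcal/mol between the two end minima. The barrier is that of a single starting conformer. The potential was trained to match ωB97M-V/def2-TZVPD.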